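Which bonds have to be made and broken in `CC(=O)N(C)c1ccc(/[C:1](=[N:6]\C)[N:5]=[N+:7]=[N-:9])cc1>>CC(=O)N(C)c1ccc(-[c:1]2[n:6](C)[n:9][n:7][n:5]2)cc1`? N6-N9 is the one new bond, and no bond is drawn as breaking outright. N6 carries the methyl group and N9 is the terminal nitrogen of the azide chain, so the closure of N6-N9 gives a five-membered ring of C1, N5, N7, N9 and N6. N6-C1 and N5-N7 drop to single bonds, and C1-N5 gains double-bond character. N7-N9, the outer link of the chain, becomes a ring bond. The step drawn here, read from left to right, is an azide-tetrazole ring closure.

The saddle point and the minima on both sides of it were optimised at B3LYP-D3(BJ)/def2-SVP in gas phase; every other level named below is a single point on those structures. What does each change of level do to the barrier of this step? How high does the barrier stand at each level? And what becomes of the reaction energy? Throughout, the level is B3LYP-D3(BJ)/def2-SVP in the gas phase and the energies are given in electronic energy, unless something else is named; a barrier is counted from the reactant at its lowest located minimum.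

Take the dispersion term to begin with: at B3LYP-D3(BJ)/def2-SVP, in electronic energy, the D3(BJ) dispersion term moves the barrier, counted from the reactant at its lowest located minimum, by 0.2 kcal/mol, which counts as about the same. Next comes a change of both functional and basis set: in electronic energy in the gas phase, the change from B3LYP-D3(BJ)/def2-SVP to PBE0-D3(BJ)/def2-TZVP//B3LYP-D3(BJ)/def2-SVP moves the barrier, counted from the reactant at its lowest located minimum, by 0.9 kcal/mol, which counts as about the same. The following single point changes functional and basis set again: in electronic energy in the gas phase, the change from B3LYP-D3(BJ)/def2-SVP to ωB97X-D/6-311+G(d,p)//B3LYP-D3(BJ)/def2-SVP raises the barrier, counted from the reactant at its lowest located minimum, by 1.6 kcal/mol. With that same functional on the basis set of the optimisation, in electronic energy in the gas phase, the change from B3LYP-D3(BJ)/def2-SVP to ωB97X-D/def2-SVP//B3LYP-D3(BJ)/def2-SVP raises the barrier, counted from the reactant at its lowest located minimum, by 1.5 kcal/mol.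

The barriers themselves come next, in the same order of levels. In the calculation, keeping the structures of the saddle point and of the minima on both sides as B3LYP-D3(BJ)/def2-SVP gave them, the barrier in electronic energy above the reactant at its lowest located minimum in the gas phase is 14.0 kcal/mol at B3LYP-D3(BJ)/def2-SVP, 14.2 kcal/mol at B3LYP/def2-SVP, 15.0 kcal/mol at PBE0-D3(BJ)/def2-TZVP, 15.6 kcal/mol at ωB97X-D/6-311+G(d,p) and 15.5 kcal/mol at ωB97X-D/def2-SVP.

Now the reaction energies, for `C/N=C(/N=[N+]=[N-])c1ccc(N(C)C(C)=O)cc1` going to `CC(=O)N(C)c1ccc(-c2nnnn2C)cc1`, in that order of levels once more. The geometry's own level yields a -17.9 kcal/mol reaction energy in electronic energy between the separate, relaxed molecules of the two sides at B3LYP-D3(BJ)/def2-SVP in the gas phase, and the first single point yields a -17.6 kcal/mol reaction energy in electronic energy between the separate, relaxed molecules of the two sides at B3LYP/def2-SVP//B3LYP-D3(BJ)/def2-SVP in the gas phase. The next one in the series comes out with a -22.6 kcal/mol reaction energy in electronic energy between the separate, relaxed molecules of the two sides at PBE0-D3(BJ)/def2-TZVP//B3LYP-D3(BJ)/def2-SVP in the gas phase. The two single points that close the series show a -22.4 kcal/mol reaction energy in electronic energy between the separate, relaxed molecules of the two sides at ωB97X-D/6-311+G(d,p)//B3LYP-D3(BJ)/def2-SVP in the gas phase and a -23.1 kcal/mol reaction energy in electronic energy between the separate, relaxed molecules of the two sides at ωB97X-D/def2-SVP//B3LYP-D3(BJ)/def2-SVP in the gas phase.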